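What has to be made and what has to be broken in `C[C:8]([CH3:1])=[CH:10][N-:6][N+:9]#[C:7]C1CC1>>C[C:8](=[CH2:1])/[CH:10]=[N:6]\[N:9]=[CH:7]\C1CC1`?

H1-C7 has to form and H1-C1 has to break. As drawn, from left to right, this step is a [1,6] shift of hydrogen from a methyl group, cis to the dipole on the far carbon of the vinyl group, to the nitrile carbon of an N-vinyl nitrile imine, giving an azine. This shift is one of two rival steps of this nitrile imine, and this calculation does not show it to beat the other, ring closure to a 4H-pyrazole.

Start with the reactant. C7 carries a cyclopropyl group and stands in a triple bond to N9. N9 bears the formal positive charge, and N6, bonded to it, bears the formal negative charge. N6 is joined to C10, a carbon with one hydrogen, and C10 is double-bonded to C8. C8 carries two methyl groups, and C1 is the carbon of the one that holds H1.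

Now walk across the step. H1 passes from C1 to C7. C1-C8 rises to a double bond, which gives the product a methylene end at C1. C8-C10 drops to a single bond, and C10-N6 rises to a double bond. In the product, C7 bears the former H1 beside the cyclopropyl group, N9-C7 is a double bond, and no atom carries a formal charge.

Barriers are heights above the reactant at its lowest located minimum; every barrier here is an electronic energy at B3LYP-D3(BJ)/def2-SVP; nothing was optimised in a solvent model: the gas-phase geometries are kept, and the energy in such a model is computed on them as they are. This step's barrier is 25.1 kcal/mol in the gas phase and 24.4 kcal/mol in a conductor-like polarizable continuum model of acetonitrile: the change of medium shifts the barrier by -0.7 kcal/mol. In the class as counted, 99 steps, eight of ten shifts lie from -1.1 kcal/mol to -0.3 kcal/mol, around a median of -0.7 kcal/mol; this step, itself counted, lies within that span. Turning to a further step of this class, the barrier in the conductor-like model of acetonitrile is estimated as the one in the gas phase less 0.7 kcal/mol; the margin on that is 0.4 kcal/mol (so far does the span reach from its median); the margin takes up the spread of the shift: how near a continuum model comes to a real solvent is another matter; at 0.4 kcal/mol the margin is over half of the median's 0.7 kcal/mol: the rule says which way the barrier shifts rather than how far. For the step at hand, 25.1 kcal/mol less 0.7 kcal/mol gives 24.4 kcal/mol, the very value computed in the conductor-like model of acetonitrile, to the tenth; the barrier in the gas phase, left as it is, lies 0.7 kcal/mol from the value computed in the conductor-like model of acetonitrile.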